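A: Take `c1nc(N)c2c(n1)n(ccc2=O)[C@@H]1O[C@H](CO)[C@]([C:2]#[CH:7])([C@H]1O)O.C1CCC([N:3]=[N+:6]=[N-:4])CC1>>C1([n:3]2[n:6][n:4][c:2]([cH:7]2)[C@@]2(O)[C@@H](CO)O[C@@H](n3c4ncnc(N)c4c(cc3)=O)[C@@H]2O)CCCCC1`. C7-N3 and C2-N4 have to form, and neither exists in the reactants. The drawing shows a cycloaddition of an azide to a terminal alkyne that gives the 1,4-triazole.

B: What do the reacting atoms carry?

A: C7 carries its hydrogen. C2 is bonded to a carbon of the substrate's oxygen ring, and that carbon also bears a hydroxyl group. On the azide, N3 carries the cyclohexyl ring, N4 is the terminal nitrogen, and N6 sits between them.

B: So the alkyne carbon with the hydrogen pairs with the nitrogen that bears the cyclohexyl ring, and the inner alkyne carbon pairs with the terminal nitrogen. What else is involved?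

A: C7-C2 is drawn as a triple bond in the reactant, and N3-N6 and N6-N4 as double bonds. In the product, all three sit inside the triazole ring.

B: Then the open questions concern the saddle point. Do C7 and N3 stand as close as C2 and N4, or has one pair come closer?

B: Now the energies. How high is the step, and where does it end?

A: The source of the coordinates and energies is OrbMol v2, which is a neural network potential. The potential imitates ωB97M-V with def2-TZVPD. Energies and geometries both include a correction from a small network trained on similar steps at the potential's target DFT level. For the energies, the measure is gas-phase electronic energy, from the separated molecules.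

A: C7-N3 at the transition state, 2.12 Å, is shorter than C2-N4, 2.17 Å. For comparison, the calculation finds C7-N3 of length 1.35 Å at the path's product end and C2-N4 at 1.35 Å at the path's product end.

B: And the bonding at that saddle point?

A: Here GFN2-xTB yielded charges and Wiberg bond orders. The optimised structure shows a bond order of 0.26 for C7-N3 at the transition state and a bond order of 0.25 for C2-N4. Beside these, it has a bond order of 2.59 for C7-C2, a bond order of 1.52 for N3-N6 and a bond order of 2.04 for N6-N4.

B: The height, then?

A: The computation finds a barrier that comes to 14.4 kcal/mol. The path was traced from one starting conformer.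

B: And the product side?

A: There stands a reaction energy of -81.5 kcal/mol, between the separated, relaxed molecules of the two sides. A hydrogen bond that is not drawn joins a hydroxyl hydrogen to N4 at all three points.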